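`[N-:3]=[N+:9]=[O:1].C/[CH:6]=[CH:7]\C=O>>C[C@H:6]1[O:1][N:9]=[N:3][C@H:7]1C=O`

`[N-:3]=[N+:9]=[O:1].C/[CH:6]=[CH:7]\CC#N>>C[C@H:6]1[O:1][N:9]=[N:3][C@H:7]1CC#N`

As drawn, from left to right, either reaction is a 1,3-dipolar cycloaddition of nitrous oxide to an alkene.

The single change between the two structures is the group on C7: the formyl member carries a formyl group there, and the cyanomethyl member carries a cyanomethyl group, a methylene carbon bearing a cyano group. C7 is itself an atom that gains a bond, so the changed group stands directly on a reacting atom. Each alkene has a methyl group on C6, the other end of its C6-C7 double bond. Nitrous oxide is the same in both reactions: N9 is the central atom, with a positive formal charge, and is bonded to O1 and to N3, which has a negative formal charge. Two bonds form, O1-C6 and N3-C7. C6-C7 drops to a single bond, as does O1-N9. Each product is a neutral five-membered ring of O1, N9, N3, C7 and C6, with a nitrogen-nitrogen double bond, the methyl group on C6 and the varied group on C7.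

All barriers here are electronic energies in the gas phase; no structure is optimised anew for either level: the geometries are those of B3LYP-D3(BJ)/def2-SVP; at 1.0 kcal/mol or less a gap counts as too close to call; for either member a barrier is the height above the separated molecules. The formyl member comes to a barrier of 23.8 kcal/mol at B3LYP-D3(BJ)/def2-SVP, the cyanomethyl member to one of 22.3 kcal/mol; the cyanomethyl member's is the lower by 1.5 kcal/mol. The barriers at ωB97M-V/def2-TZVP are 27.8 kcal/mol for the formyl member and 27.7 kcal/mol for the cyanomethyl member; the gap, 0.1 kcal/mol, is too close to call. Set against B3LYP-D3(BJ)/def2-SVP, ωB97M-V/def2-TZVP moves the formyl member's barrier by +4.0 kcal/mol and the cyanomethyl member's by +5.4 kcal/mol; the cyanomethyl member's barrier less the formyl member's makes a gap of -1.5 kcal/mol before the change and of -0.1 kcal/mol after, a move of 1.4 kcal/mol. With 214 pairs of 201 reactions of this class counted, by size, the median move is 5.4 kcal/mol for a barrier and 0.4 kcal/mol for a gap, and eight gaps of ten move by 0.9 kcal/mol or less; 120 of the pairs have a gap that is called at B3LYP-D3(BJ)/def2-SVP: at ωB97M-V/def2-TZVP the order is kept in 100 of these, turned round in none and too close to call in 20; this pair is among those counted. When a further pair of the class is taken up, the gap at B3LYP-D3(BJ)/def2-SVP stands for the gap at ωB97M-V/def2-TZVP, give or take 0.9 kcal/mol in eight cases of ten; a barrier by itself moves by 5.4 kcal/mol in the median, at least twice as far as a gap (0.4 kcal/mol); what is counted is what the change of level does to a pair's gap, not the error of either level. For this pair the gap's move is 1.4 kcal/mol: beyond the 0.9 kcal/mol that covers eight cases of ten; and the order that is called at B3LYP-D3(BJ)/def2-SVP cannot be called at ωB97M-V/def2-TZVP.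

How often such an estimate holds was counted on some computed cases of the class; for further cases it may hold less often.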